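The reactant carries a benzyl group on one alkene carbon and a silylmethyl group on the other, and these two groups stand cis across the double bond: `c1ccc(C/[CH:1]=[CH:5]\[CH2:8][SiH3:7])cc1>>c1ccc(C[C@H:1]([SiH3:7])[CH:5]=[CH2:8])cc1`. The step drawn here, read from left to right, is a 1,3-silyl shift of an allylsilane.

In the reactant, C1 and C5 are the two carbons of the double bond, and each bears one hydrogen. The third substituent at C1 is the methylene carbon of the benzyl group, which links the alkene to an unsubstituted phenyl ring of six carbons. C5 is bonded on its other side to C8, a methylene carbon that bears two hydrogens and the silicon atom Si7. Si7 carries three hydrogens, and Si7-C8 is its one bond to carbon. The three carbons C1, C5 and C8 make up the allyl unit of the allylsilane, with Si7 on the end carbon C8 and no silicon on the opposite end, C1. Four bonds change in the reaction. Si7-C1 forms, and Si7-C8 breaks. C8-C5 rises to a double bond, and C5-C1 drops to a single bond. No bond of the phenyl ring or of the benzylic methylene carbon stands among these four, and the hydrogens on C1, C5 and C8 remain on their carbons. The product is an isomer of the reactant with a new terminal vinyl group, made up of C5 and the methylene end C8, and a new stereocentre at C1, which now bears the silyl, benzyl and vinyl groups and one hydrogen.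

B3LYP-D3(BJ)/def2-SVP, gas phase, for energies, geometries and harmonic frequencies alike; in this class one molecule passes through the saddle point, and both barriers count from the reactant at its lowest located minimum. The energy that vibrations keep at absolute zero, the zero-point energy, differs between starting point and saddle point: that difference is added. In electronic energy 51.8 kcal/mol, with zero-point energy 50.7 kcal/mol: this reaction's correction comes to -1.1 kcal/mol. Over 145 counted reactions of the class: a median of -1.1 kcal/mol, -1.3 kcal/mol to -0.9 kcal/mol for four in five. Taking 1.1 kcal/mol off the electronic barrier of each of these reactions gave the one with zero-point energy to within 0.2 kcal/mol in at least four cases in five: the margin to keep. Here: 51.8 kcal/mol less 1.1 kcal/mol leaves 50.7 kcal/mol, against 50.7 kcal/mol computed: 0.0 kcal/mol apart, inside the margin.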